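In `C(=C(\c1cnccc1)c1ccccc1)/CCC[C@H](C(C)=C)[C:4]([O-:5])=O.[CH3:7][Cl:6]>>C(C[C@H](C(=C)C)[C:4](=O)[O:5][CH3:7])C/C=C(/c1cccnc1)c1ccccc1.[Cl-:6]` the carboxylate oxygen O5 bears the negative charge and is bonded to C4. C4 also carries a doubly bonded oxygen and a stereocentre, which bears an isopropenyl group and an alkenyl chain with a phenyl and a pyridine ring. C7 is a methyl carbon, and Cl6 is its sole neighbour apart from hydrogen. The drawn structures show which bonds change: O5-C7 forms and C7-Cl6 breaks, giving the methyl ester and the chloride ion. In kind, the step is a displacement of halide from an alkyl halide by a carboxylate. How high is the saddle point between these two sides, and how does the quoted height depend on the kind of energy and on the zero of the count?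

Throughout, counting starts at the isolated molecules, with gas-phase electronic energy, except where stated. The neural network potential OrbMol v2 gave coordinates and energies. On this footing this step has a barrier that comes to 6.6 kcal/mol above the isolated molecules, in electronic energy. The next kind of energy brings in the vibrations. In the treatment of low modes after Grimme, each vibration's entropy lies between that of a harmonic oscillator and that of a free rotor, the softer vibrations lying nearer the rotor, while zero-point energy and enthalpy stay harmonic. The barrier measured from the separate molecules grows by 12.2 kcal/mol when free energy (Grimme's treatment of low modes, 298 K, 1 atm) is used instead of electronic energy. On that scale this step has a barrier that comes to 18.8 kcal/mol above the separated molecules, in free energy. One starting conformer lies behind the barrier.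

From where is the barrier counted? The reactant side offers a second zero, the minimum in which the carboxylate and the chloromethane are held together as one pair. Counted that way, the step has a barrier that comes to 17.7 kcal/mol above the partners' complex, in electronic energy. Counting from the partners' complex instead of the separated molecules puts 11.1 kcal/mol on the electronic barrier. The free-energy counterpart is a barrier that comes to 18.6 kcal/mol above the complex of both partners, in free energy. The potential stands in for ωB97M-V in def2-TZVPD.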